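The bonds to make and break can be read straight from the drawing: `[CH2:4]=[N+:2]=[N-:7].c1cc(C[C:3]#[CH:1])co1>>c1cc(C[C:3]2=[CH:1][N:7]=[N:2][CH2:4]2)co1`. C4-C3 and N7-C1 are the two new bonds. C4-N2 drops to a single bond, and C3-C1, a triple bond on the left, drops to a double bond. The step drawn here, read from left to right, is a 1,3-dipolar cycloaddition of a diazo compound to an alkyne.

Look at what each molecule brings. The diazo compound `[CH2:4]=[N+:2]=[N-:7]` has its methylene carbon C4 at one end, its terminal nitrogen N7 at the other, and N2 between them. The alkyne `[CH:1]#[C:3]Cc1ccoc1` carries a hydrogen on C1, and on C3 a methylene group that leads to the furan ring. So C4 goes to the substituted alkyne carbon and N7 goes to the terminal one. The product `[CH:1]1=[C:3](Cc2ccoc2)[CH2:4][N:2]=[N:7]1` has a new ring of five atoms: C3, C1, N7, N2 and C4. The side chain stays on C3, and the furan ring is drawn alike on both sides.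

At the saddle point the reacting atoms form a ring of five atoms. That saddle point and the minima on both sides were optimised at B3LYP-D3(BJ)/def2-SVP, and every other level in this account is a single point on those geometries. When I read a barrier in a paper, I want to ask plain things. How high is the climb to this saddle point? How much energy comes out on the way to the ring? And what happens to both numbers when the basis set changes, or the functional?

To start, here the level is B3LYP-D3(BJ)/def2-SVP in the gas phase, energies are told in electronic energy and a barrier is measured from the separated molecules, save where something else is named. The climb from the two starting molecules comes out as a barrier of 12.9 kcal/mol at B3LYP-D3(BJ)/def2-SVP in the gas phase, in electronic energy, above the separated molecules. Closing the ring carries a reaction energy of -55.7 kcal/mol at B3LYP-D3(BJ)/def2-SVP in the gas phase, in electronic energy, between the separate, relaxed molecules of the two sides.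

Now keep the functional and change only the basis set. What does that one change do to the climb? On the same geometries the calculation has a barrier of 15.2 kcal/mol at B3LYP-D3(BJ)/def2-TZVP//B3LYP-D3(BJ)/def2-SVP in the gas phase, in electronic energy, above the separated molecules. For the overall step it has a reaction energy of -50.7 kcal/mol at B3LYP-D3(BJ)/def2-TZVP//B3LYP-D3(BJ)/def2-SVP in the gas phase, in electronic energy, between the separate, relaxed molecules of the two sides. Set against the starting level, going from B3LYP-D3(BJ)/def2-SVP to B3LYP-D3(BJ)/def2-TZVP//B3LYP-D3(BJ)/def2-SVP, in electronic energy in the gas phase, raises the barrier, counted from the separated molecules, by 2.3 kcal/mol.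

Next, keep that basis set and change the functional. The climb now stands at a barrier of 17.7 kcal/mol at M06-2X/def2-TZVP//B3LYP-D3(BJ)/def2-SVP in the gas phase, in electronic energy, above the separated molecules. The overall step carries a reaction energy of -52.8 kcal/mol at M06-2X/def2-TZVP//B3LYP-D3(BJ)/def2-SVP in the gas phase, in electronic energy, between the separate, relaxed molecules of the two sides. Against the starting level, going from B3LYP-D3(BJ)/def2-SVP to M06-2X/def2-TZVP//B3LYP-D3(BJ)/def2-SVP, in electronic energy in the gas phase, raises the barrier, counted from the separated molecules, by 4.8 kcal/mol.

One more functional remains, on the same basis set. Here the calculation has a barrier of 16.4 kcal/mol at ωB97M-V/def2-TZVP//B3LYP-D3(BJ)/def2-SVP in the gas phase, in electronic energy, above the separated molecules. The ring closure comes with a reaction energy of -57.3 kcal/mol at ωB97M-V/def2-TZVP//B3LYP-D3(BJ)/def2-SVP in the gas phase, in electronic energy, between the separate, relaxed molecules of the two sides. Once more against the starting level, going from B3LYP-D3(BJ)/def2-SVP to ωB97M-V/def2-TZVP//B3LYP-D3(BJ)/def2-SVP, in electronic energy in the gas phase, raises the barrier, counted from the separated molecules, by 3.5 kcal/mol.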